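What does this one step cost in energy? I write it down: `c1(nonc1-c1ccccc1)S(=O)(=O)[CH:6]=[CH2:2].[CH:1]1CCCCC1>>[CH2:2]([CH:1]1CCCCC1)[CH:6]S(c1nonc1-c1ccccc1)(=O)=O`.

The change drawn is an attack of a carbon radical at the methylene carbon of an alkene that bears a sulfonyl group.

Now I read the structures. One bond forms, and that is C2-C1. Nothing breaks as drawn. The cyclohexyl radical is a ring of six carbons. Its radical carbon is C1. In the substrate, C2 is the methylene end of the alkene. C6 is the other alkene carbon, and it carries the sulfonyl group. The sulfur also bears a five-membered ring with two nitrogens and one oxygen, and that ring bears a phenyl group. C2-C6 is double in the substrate. In the product, C2-C6 becomes single, and C6 is drawn as the radical carbon.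

That leaves me three questions. How far apart are C2 and C1 at the saddle point? How long is C2-C6 there? Where does the step finish in energy?

I take the new bond. The transition state shows C2-C1 measuring 2.34 Å at the saddle point. I set beside it C2-C1 at 1.55 Å at the path's end.

Next I take the alkene bond. I line up three pictures: C2-C6 at 1.32 Å at the path's start, C2-C6 at 1.35 Å at the saddle and C2-C6 at 1.48 Å at the path's end.

Geometry is done, and I turn to energies. The source of energies and geometries is OrbMol v2 (a neural network potential). From here on, energies are gas-phase electronic energy, measured from the two partners' complex.

What does the step cost, then? The computation returns a barrier that comes to 1.4 kcal/mol. Just one starting arrangement and conformer of the partners was followed.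

And where does it finish? I write down a reaction energy that comes to -26.0 kcal/mol between the minima at either end. The potential stands in for ωB97M-V in def2-TZVPD.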